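What has to be known at the outset is what sits on the reacting atoms. In `[CH:8]#[N+:2][NH-:7]`, C8 bears one hydrogen and a triple bond to N2, which carries the formal positive charge, while N7 bears one hydrogen and the formal negative charge. In `[CH:1]#[C:9]COC(C)(C)C`, C1 bears one hydrogen, and C9 bears a methylene group whose oxygen carries a tert-butyl group.

What must change? The reaction as drawn is `[CH:8]#[N+:2][NH-:7].CC(C)(C)OC[C:9]#[CH:1]>>CC(C)(C)OC[c:9]1[nH:7][n:2][cH:8][cH:1]1`. The step drawn here, read from left to right, is a 1,3-dipolar cycloaddition of a nitrile imine to an alkyne. On the two sides of the arrow, C8-C1 and N7-C9 are the two new bonds. The product holds a ring of five atoms, two of them nitrogen, and the ether chain stays outside that ring.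

What could be said from the structures alone? The forecaster reasoned that the parent dipole should be the most reactive of its family. It argued that no aryl groups would stabilise this dipole or get in its way. The forecaster assumed that bending the linear triple bond should add some cost. It expected an early transition state and a strongly exothermic reaction, since a stable aromatic ring should form from a high-energy dipole.

How high is the climb, then, and on what terms? The level is ωB97M-V/def2-TZVP//B3LYP-D3(BJ)/def2-SVP in the gas phase, the energies are given in electronic energy and a barrier is counted from the separated molecules, unless something else is named. The calculation has a barrier of 7.3 kcal/mol at ωB97M-V/def2-TZVP//B3LYP-D3(BJ)/def2-SVP in the gas phase, in electronic energy, above the separated molecules. The blind forecast of 9.0 kcal/mol for the barrier in electronic energy above the separated molecules at ωB97M-V/def2-TZVP//B3LYP-D3(BJ)/def2-SVP in the gas phase came out 1.7 kcal/mol too high, which counts as a hit.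

Is that count tied to its starting point? The two partners also form a complex at the reactant end of the path. Start there, and the saddle point stands at a barrier of 12.7 kcal/mol at ωB97M-V/def2-TZVP//B3LYP-D3(BJ)/def2-SVP in the gas phase, in electronic energy, above the complex of the two partners.

Does the number hang on the method? One set of structures, the saddle point and the minima on both sides as optimised at B3LYP-D3(BJ)/def2-SVP, gives a barrier in electronic energy above the separated molecules in the gas phase of 4.3 kcal/mol at B3LYP-D3(BJ)/def2-SVP, 7.6 kcal/mol at B3LYP/6-31G(d), 6.4 kcal/mol at B3LYP-D3(BJ)/def2-TZVP, 5.4 kcal/mol at PBE0-D3(BJ)/def2-TZVP and 7.3 kcal/mol at ωB97M-V/def2-TZVP. What does each change do on its own? In electronic energy in the gas phase, the change from B3LYP-D3(BJ)/def2-SVP to B3LYP/6-31G(d)//B3LYP-D3(BJ)/def2-SVP raises the barrier, counted from the separated molecules, by 3.3 kcal/mol. Next, in electronic energy in the gas phase, the change from B3LYP-D3(BJ)/def2-SVP to B3LYP-D3(BJ)/def2-TZVP//B3LYP-D3(BJ)/def2-SVP raises the barrier, counted from the separated molecules, by 2.1 kcal/mol. With the other functional, in electronic energy in the gas phase, the change from B3LYP-D3(BJ)/def2-SVP to PBE0-D3(BJ)/def2-TZVP//B3LYP-D3(BJ)/def2-SVP raises the barrier, counted from the separated molecules, by 1.1 kcal/mol.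

Where does the step lead? The path ends with a reaction energy of -106.9 kcal/mol at ωB97M-V/def2-TZVP//B3LYP-D3(BJ)/def2-SVP in the gas phase, in electronic energy, between the minima at the two ends of the path. The geometry's own method has a reaction energy of -104.3 kcal/mol at B3LYP-D3(BJ)/def2-SVP in the gas phase, in electronic energy, between the minima at the two ends of the path. The two sides span a reaction energy of -114.6 kcal/mol at ωB97M-V/def2-TZVP//B3LYP-D3(BJ)/def2-SVP in the gas phase, in electronic energy, between the separate, relaxed molecules of the two sides. The blind forecast of -82.0 kcal/mol for the reaction energy in electronic energy between the separate, relaxed molecules of the two sides at ωB97M-V/def2-TZVP//B3LYP-D3(BJ)/def2-SVP in the gas phase came out 32.6 kcal/mol too high.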